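`CO[B:5](OC)[C@@H:1]1[CH:8]=[CH:6][CH:9]=[C:4]1C#N>>CO[B:5](OC)[C@H:8]1[CH:1]=[C:4](C#N)[CH:9]=[CH:6]1`

`CO[B:5](OC)[C@H:1]1[CH:8]=[CH:6][CH:9]=[C:4]1c1ccncc1>>CO[B:5](OC)[C@@H:8]1[CH:1]=[C:4](c2ccncc2)[CH:9]=[CH:6]1`

As drawn, from left to right, either reaction is a [1,5]-sigmatropic shift of a boryl group around a cyclopentadiene ring.

What stays the same in both reactions: the ring skeleton, the boryl group and every labelled atom. Each reactant is a cyclopentadiene, with five ring carbons running C1, C8, C6, C9, C4 and back to C1. B5 sits on C1 and carries two methoxy groups. C1 also has one hydrogen, and it is the one saturated ring carbon; C8-C6 and C9-C4 are the drawn double bonds.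

The bond changes are the same for the cyano member and the 4-pyridyl member. B5-C8 forms and B5-C1 breaks. In the ring, C1-C4 rises to a double bond, C6-C9 rises to a double bond, C8-C6 drops to a single bond and C9-C4 drops to a single bond.

The one changed group stands on C4: a cyano group in the cyano member, and in the 4-pyridyl member a pyridine ring joined through the carbon opposite its nitrogen. C4 makes and breaks no bond to boron. It is bonded directly to C1, the carbon that gives up B5, so the group stands next to a reacting atom, and C1 lies between C4 and C8.

Each product is again a cyclopentadiene, with C8 as its saturated ring carbon, holding B5 and one hydrogen, and the changed group still on C4.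

Every barrier below is an electronic energy in the gas phase; at 1.0 kcal/mol or less a gap counts as too close to call; each structure is the one optimised at B3LYP-D3(BJ)/def2-SVP, whatever the level of its energy; both members' barriers are counted from the reactant at its lowest located minimum.

At M06-2X/def2-TZVP the barrier is 14.3 kcal/mol for the cyano member and 13.0 kcal/mol for the 4-pyridyl member; between the two lies a gap of 1.3 kcal/mol, the 4-pyridyl member being the lower.

At ωB97M-V/def2-TZVP one finds a barrier of 15.6 kcal/mol for the cyano member and of 14.4 kcal/mol for the 4-pyridyl member: the 4-pyridyl member has the lower barrier, by 1.2 kcal/mol.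

The change from M06-2X/def2-TZVP to ωB97M-V/def2-TZVP moves the cyano member's barrier by +1.3 kcal/mol and the 4-pyridyl member's by +1.4 kcal/mol; with its sign, as the 4-pyridyl member's barrier less the cyano member's, the gap reads -1.3 kcal/mol and then -1.2 kcal/mol: a move of 0.1 kcal/mol.

With 71 pairs of 53 reactions of this class counted, by size, the median move is 0.8 kcal/mol for a barrier and 0.2 kcal/mol for a gap, and eight gaps of ten move by 0.3 kcal/mol or less; where the gap is called at M06-2X/def2-TZVP, in 37 pairs, the order holds at ωB97M-V/def2-TZVP in 33, turns in none and is too close to call in 4; the count takes in this pair too.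

When a further pair of the class is taken up, take the gap at M06-2X/def2-TZVP as the estimate of the gap at ωB97M-V/def2-TZVP, usually to within 0.3 kcal/mol; a single barrier is another matter: its median move, 0.8 kcal/mol, is at least twice the gap's, 0.2 kcal/mol; these numbers are on the change of level alone, not on how true either level is.

The gap of this pair moves by 0.1 kcal/mol, which lies within the 0.3 kcal/mol that covers eight cases of ten; the order of the two holds, with the 4-pyridyl member the lower at M06-2X/def2-TZVP as at ωB97M-V/def2-TZVP.

How often such an estimate holds was counted on some computed cases of the class; for further cases it may hold less often.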